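The bonds to make and break are named by the labels in `CCC[CH-:8][N+:9](C)(C)[CH2:6][CH3:1]>>CCC[CH2:8][N:9](C)C.[CH2:6]=[CH2:1]`: H1-C8 forms, while H1-C1 and C6-N9 break. The step drawn here, read from left to right, is an alpha',beta elimination of a free ammonium ylide over five centres, the ylide carbon taking the beta hydrogen, giving an alkene and a tertiary amine.

The left side is one molecule, `CCC[CH-:8][N+:9](C)(C)[CH2:6][CH3:1]`. C8 carries the formal negative charge, and N9, the atom bonded to it, carries the formal positive charge. C8 also bears a propyl chain and one hydrogen of its own, and N9 bears two methyl groups. C6 is the nitrogen-bound carbon of an ethyl group, and C1 is that group's methyl carbon. H1 is one of the three hydrogens on C1.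

The right side is two neutral molecules. One is `CCC[CH2:8][N:9](C)C`, the tertiary amine, in which the propyl chain and C8 make up a butyl chain, with the former H1 bonded to C8. The other is `[CH2:6]=[CH2:1]`, ethylene, built from C6 and C1. C1-C6 rises to a double bond. Neither molecule on the right side carries a formal charge.

Geometries, harmonic frequencies and energies are all computed at B3LYP-D3(BJ)/def2-SVP in the gas phase; a reaction energy here is the product side's energy less the reactant side's, taken between the separate, relaxed molecules of the two sides; in this class one molecule becomes two; 298.15 K, every species an ideal gas at 1 atm. This step's reaction energy: -39.7 kcal/mol in electronic energy, -54.3 kcal/mol in free energy; the correction is -14.6 kcal/mol. -12.4 kcal/mol is the entropy term by itself: splitting one molecule into two trades vibration for translation and rotation; the rest of the correction, -2.2 kcal/mol, is zero-point energy and thermal enthalpy. Taking every class together, over 8,144 computed steps in which one molecule becomes two, none larger than 24 non-hydrogen atoms, around a median of -15.1 kcal/mol, four in five of the corrections lie from -17.1 kcal/mol to -13.3 kcal/mol; so a step of no known class is estimated by its electronic reaction energy less 15.1 kcal/mol, with 2.0 kcal/mol as the margin. That margin comes from the steps counted, most of which lose a small molecule, and does not hold for every class: many steps that split a molecule take off about 18 kcal/mol. Counting this class alone, 34 steps give a median correction of -14.8 kcal/mol, four in five between -15.4 kcal/mol and -14.6 kcal/mol; this step's own correction lies at the upper end of that range. The reaction energy in free energy of a further step of this class is estimated by its electronic reaction energy less 14.8 kcal/mol, the margin being 0.6 kcal/mol, that range's farthest reach from its median; a margin here is on the correction alone, not on the reaction energy's own accuracy. This step by the coarser rule: -54.8 kcal/mol, against -54.3 kcal/mol from the calculation, a gap of 0.5 kcal/mol, inside that rule's margin of 2.0 kcal/mol. The class's rule yields -39.7 kcal/mol less 14.8 kcal/mol, that is -54.5 kcal/mol, and leaves 0.2 kcal/mol to the computed -54.3 kcal/mol: inside the class's margin of 0.6 kcal/mol; here the class's rule comes nearer.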